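We begin with what the forecaster could see and what it could not. Here is the drawn reaction that it had in front of it: `C/[N:7]=[N+:6](\C)[N-:9]C(=O)C(F)(F)F.C[C:1]#[C:3]C>>C[N:7]1[N:6](C)[N:9](C(=O)C(F)(F)F)[C:3](C)=[C:1]1C`. It also saw the list of bonds that change, the level and the medium, and the calculation's numbers stayed hidden from it.

As drawn, from left to right, this step is a 1,3-dipolar cycloaddition of an azimine to an alkyne.

Partner A is `C/[N:7]=[N+:6](\C)[N-:9]C(=O)C(F)(F)F`, which bears N6, N7 and N9, and partner B is `C[C:1]#[C:3]C`, which bears C1 and C3.

Let us read the drawing slowly, as anyone at this board can. N7 carries a methyl group and a double bond to N6. N6 stands in the middle with a methyl group of its own and the formal positive charge. N9 at the other end bears the formal negative charge and the trifluoroacetyl group. C1 and C3 share the triple bond, and each of them carries a methyl group. Two new bonds are drawn: N7-C1 forms and N9-C3 forms. The product is drawn as a five-membered ring of three nitrogens and two carbons, and the triple bond of the alkyne ends as a double bond in that ring, while the N7-N6 double bond ends as a single bond.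

Now we follow the forecaster with nothing but these structures. The forecaster reasoned that the trifluoroacetyl group would draw the negative charge away from N9 into its carbonyl. N7 should then keep more of its lone pair and engage the alkyne more closely. The forecaster assumed that all the asymmetry would come from the azimine, since the two alkyne carbons are equivalent. The forecaster expected N7-C1 to be clearly shorter than N9-C3 at the transition state. The forecaster judged the azimine to be a reactive dipole. The forecaster reasoned that an unactivated alkyne and the entropy cost of bringing two molecules together should work against that reactivity. A definite free-energy barrier was expected from weighing these points. The forecaster expected a central transition state because the forming bonds should still be long and the alkyne only partly bent.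

Now we turn to the saddle point itself. The calculation locates it with a single imaginary frequency of 355i cm-1, and the reacting atoms form a ring of five atoms there. We take the forming bonds one at a time. The optimised structure has N7-C1 measuring 2.14 Å at the transition state. The forecast of 2.18 Å for N7-C1 is 0.04 Å longer than the calculated value and counts as a hit. Across the ring the same structure has N9-C3 measuring 2.20 Å. The forecast of 2.35 Å for N9-C3 is 0.15 Å longer than the calculated value and counts as a hit. The two bonds finish with N7-C1 measuring 1.41 Å at the product end of the path and N9-C3 measuring 1.45 Å.

How far has each bond come by the saddle point? By bond order is meant the Wiberg bond order in the IAO basis, by charge the IAO charge, at B3LYP-D3(BJ)/def2-SVP. The two forming bonds stand at a bond order of 0.34 for N7-C1 at the transition state and a bond order of 0.28 for N9-C3. The old bonds inside the two molecules show a bond order of 1.33 for N7-N6, a bond order of 1.21 for N6-N9 and a bond order of 2.40 for C1-C3. N7-C1 has covered 32% of the way to its product bond order, and N9-C3 has covered 29% of the way to its product bond order. On average the two forming bonds stand at 30% of their change in bond order. The blind forecast that the transition state would be central does not hold: this is an early transition state. N7-C1 and N9-C3 are about equally far along at the transition state, with a synchronicity of 0.95 at the transition state. N7-C1 makes up 53% of the stretching of the two forming bonds in the imaginary mode, and N9-C3 makes up 47% of the stretching of the two forming bonds in the imaginary mode. The path has a single stage.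

What passes between the two molecules on the way there? We look at the frontier orbitals. The gap from the HOMO of partner B to the LUMO of partner A at B3LYP-D3(BJ)/def2-SVP, 4.4 eV, is smaller than the gap from the HOMO of partner A to the LUMO of partner B at B3LYP-D3(BJ)/def2-SVP, 8.5 eV. The charges on the two molecules go with that picture of the pair: partner B has given up 0.07 e of charge at the transition state, and partner A has taken up 0.07 e of charge at the transition state.

From here on we need energies. Energies are given in free energy (harmonic, 1 M) at ωB97M-V/def2-TZVP//B3LYP-D3(BJ)/def2-SVP in the gas phase, unless something else is named, and a barrier is counted from the separated molecules. Each molecule has to take up its transition-state geometry, and that has a price. The electronic distortion energy of partner A at B3LYP-D3(BJ)/def2-SVP in the gas phase, 12.1 kcal/mol, and that of partner B, 13.0 kcal/mol, are about the same. Then the two deformed molecules meet. The 12.1 kcal/mol of electronic energy to distort partner A, the 13.0 kcal/mol of electronic energy to distort partner B and the electronic interaction energy of -17.6 kcal/mol between them add up to the barrier of 7.5 kcal/mol in electronic energy above the separated molecules at B3LYP-D3(BJ)/def2-SVP in the gas phase.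

Next we put a medium around the pair. Going from the gas phase to the SMD (solvation model based on density) continuum model of toluene at B3LYP-D3(BJ)/def2-SVP, in electronic energy, raises the barrier, counted from the separated molecules, by 2.2 kcal/mol. Going from the gas phase to the SMD (solvation model based on density) continuum model of acetonitrile at B3LYP-D3(BJ)/def2-SVP, in electronic energy, raises the barrier, counted from the separated molecules, by 5.5 kcal/mol.

Back in the gas phase, we look past the saddle point to the product. The whole step comes with a -45.1 kcal/mol reaction energy in free energy (harmonic, 1 M) between the separate, relaxed molecules of the two sides at ωB97M-V/def2-TZVP//B3LYP-D3(BJ)/def2-SVP in the gas phase.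

The last question on the board is the climb in free energy, taken across several levels. On the geometries optimised at B3LYP-D3(BJ)/def2-SVP, the saddle point's and those of the minima on both sides, the barrier in free energy (harmonic, 1 M) above the separated molecules in the gas phase comes to 20.6 kcal/mol at B3LYP-D3(BJ)/def2-SVP, 29.9 kcal/mol at B3LYP/6-31G(d), 27.2 kcal/mol at ωB97X-D/6-311+G(d,p), 24.0 kcal/mol at ωB97X-D/def2-SVP and 27.2 kcal/mol at ωB97M-V/def2-TZVP. The blind forecast of 24.0 kcal/mol for the barrier in free energy (harmonic, 1 M) above the separated molecules at ωB97M-V/def2-TZVP//B3LYP-D3(BJ)/def2-SVP in the gas phase lies 3.2 kcal/mol under the calculated value.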